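How long are the two changing bonds at the transition state of this step, and how high is its barrier?

The step as drawn is `Cc1n[n:6]c[n+]([O-])c1/C=C/c1ccc(Cl)cc1.CNC(=O)[CH2:7][Cl:8]>>CNC(=O)[CH2:7][n+:6]1c[n+]([O-])c(/C=C/c2ccc(Cl)cc2)c(C)n1.[Cl-:8]`.

As drawn, the step is an SN2 attack on an alkyl halide by a pyridine-type nitrogen.

The answer begins with the structures. The substrate, `Cc1n[n:6]c[n+]([O-])c1/C=C/c1ccc(Cl)cc1`, has a six-membered ring holding three nitrogens. One of them carries an oxygen, drawn with a formal positive charge on the nitrogen and a formal negative charge on the oxygen. The ring also bears a methyl group and, on the neighbouring carbon, an alkene link to a benzene ring with a chlorine on it. N6 has no substituent; its ring neighbours are the other plain ring nitrogen and the ring carbon that bears only hydrogen. The chloroacetamide, `CNC(=O)[CH2:7][Cl:8]`, has the methylene C7 between Cl8 and the carbonyl carbon of an amide whose nitrogen bears a methyl group.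

One bond forms, N6-C7, and one breaks, C7-Cl8. In the product N6 bears C7 and a formal positive charge, the ring holds two positively charged nitrogens, and Cl8 stands alone as chloride.

Three questions are open. How long are the two bonds, and how close to a straight line do N6, C7 and Cl8 stand? How far has each bond changed? Which partner gives electrons?

The chloroacetamide has C7-Cl8 at 1.79 Å in the path's first minimum. The optimised saddle structure shows 1.86 Å for N6-C7 and 2.46 Å for C7-Cl8 at the transition state, with N6-C7-Cl8 at 168° in the transition structure. The product has N6-C7 of length 1.47 Å at the end of the path.

For the extent of change, Wiberg bond orders and charges were taken from GFN2-xTB. The calculation assigns a bond order of 0.50 for N6-C7 at the saddle point and a bond order of 0.35 for C7-Cl8.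

As for the electrons, the substrate has given up charge at the transition state, and the chloroacetamide has taken up charge at the saddle point.

How high is the barrier? Gas-phase electronic energy is meant, measured from the partners' complex, except where stated.

The neural network potential OrbMol v2 provided geometries and energies.

For this step the computation shows a barrier of 34.5 kcal/mol. The path was followed from a single initial conformer. The potential approximates ωB97M-V/def2-TZVPD.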